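Draw the two partners side by side and look at what sits on the reacting atoms. The nitrone `CC[N+:5](=[CH2:4])[O-:1]` has a bare methylene at C4, an ethyl group on the nitrogen N5 and the oxygen O1 at the other end of the dipole. The alkene `CCC/[CH:2]=[CH:9]/C` is trans, with a propyl group on C2 and a methyl group on C9. The two ends of the nitrone, C4 and O1, each pick up one alkene carbon, as in `CC[N+:5](=[CH2:4])[O-:1].CCC/[CH:2]=[CH:9]/C>>CCC[C@@H:2]1[CH2:4][N:5](CC)[O:1][C@H:9]1C`. Two bonds form and a ring of five atoms closes.

The alkene can go on two ways round. In one, C4-C2 and O1-C9 form: the methyl-bearing carbon ends up at oxygen, with `CCC[C@@H:2]1[CH2:4][N:5](CC)[O:1][C@H:9]1C` from the endo path and `CCC[C@H:2]1[CH2:4][N:5](CC)[O:1][C@@H:9]1C` from the exo path; these drawings are mirror images, and each of the two paths gives both enantiomers. In the other, C4-C9 and O1-C2 form: the methyl-bearing carbon ends up at carbon, and the endo and exo paths both give `CCC[C@@H]1ON(CC)C[C@H]1C`. That makes four paths from one pair of starting molecules, with methyl as the reference group for endo and exo.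

The forecaster expected that the two alkene carbons would differ only slightly. It reasoned that a propyl group should release a little more electron density than a methyl group, so C2 should bear the developing positive character at the oxygen end better. The forecaster assumed that the new carbon-carbon bond would run ahead of the carbon-oxygen bond, and that C9 with its methyl group would take the close approach of C4 better than C2. The forecaster expected that the methyl-bearing carbon at carbon paths would lie below the methyl-bearing carbon at oxygen paths. The forecaster judged that an endo alkyl group would sit close to the ethyl group on nitrogen at a price, so each exo path should lie below its endo partner. It expected that this endo-exo gap would be smaller than the gap between the two ways round.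

Energies are given in electronic energy at ωB97M-V/def2-TZVP//B3LYP-D3(BJ)/def2-SVP in the gas phase and a barrier is counted from the separated molecules, unless something else is named. Concerning the four barriers, the blind forecast that the barriers would rise in the order the exo methyl-bearing carbon at carbon path, the endo methyl-bearing carbon at carbon path, the exo methyl-bearing carbon at oxygen path and the endo methyl-bearing carbon at oxygen path does not hold: in rising order of the barrier in electronic energy above the separated molecules at ωB97M-V/def2-TZVP//B3LYP-D3(BJ)/def2-SVP in the gas phase: the exo methyl-bearing carbon at oxygen path, 13.2 kcal/mol, and the endo methyl-bearing carbon at carbon path, 13.6 kcal/mol, about the same; the endo methyl-bearing carbon at oxygen path, 15.9 kcal/mol, and the exo methyl-bearing carbon at carbon path, 16.2 kcal/mol, about the same.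

Two of these paths call for a direct comparison: the barrier in electronic energy above the separated molecules at ωB97M-V/def2-TZVP//B3LYP-D3(BJ)/def2-SVP in the gas phase of the exo methyl-bearing carbon at oxygen path and that of the endo methyl-bearing carbon at carbon path lie 0.4 kcal/mol apart, which counts as about the same. The exo methyl-bearing carbon at oxygen path and the endo methyl-bearing carbon at carbon path lie too close to name a winner. Within the oxygen pair, the barrier in electronic energy above the separated molecules at ωB97M-V/def2-TZVP//B3LYP-D3(BJ)/def2-SVP in the gas phase of the exo methyl-bearing carbon at oxygen path lies 2.7 kcal/mol below that of the endo methyl-bearing carbon at oxygen path. Within the exo pair, the barrier in electronic energy above the separated molecules at ωB97M-V/def2-TZVP//B3LYP-D3(BJ)/def2-SVP in the gas phase of the exo methyl-bearing carbon at carbon path lies 3.0 kcal/mol above that of the exo methyl-bearing carbon at oxygen path. The four paths span a range of 3.0 kcal/mol between the lowest and the highest value of the barrier in electronic energy above the separated molecules at ωB97M-V/def2-TZVP//B3LYP-D3(BJ)/def2-SVP in the gas phase in the series.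

Next come the transition states, where the reacting atoms form a ring of five atoms in each case. The bond orders are of Wiberg's kind, in the IAO basis, at B3LYP-D3(BJ)/def2-SVP. In the calculation, the transition state is early in all four paths. Taking the paths in turn, C4-C2 stands at 40% of its change in bond order at the transition state of the endo methyl-bearing carbon at oxygen path, and O1-C9 stands at 35% of its change in bond order. That structure has a synchronicity of 0.93 at the transition state of the endo methyl-bearing carbon at oxygen path. Turning to the next path, C4-C9 stands at 42% of its change in bond order at the transition state of the endo methyl-bearing carbon at carbon path, and O1-C2 stands at 34% of its change in bond order. Here the optimised structure has a synchronicity of 0.90 at the transition state of the endo methyl-bearing carbon at carbon path. For the third, C4-C9 stands at 40% of its change in bond order at the transition state of the exo methyl-bearing carbon at carbon path, and O1-C2 stands at 35% of its change in bond order. This one has a synchronicity of 0.94 at the transition state of the exo methyl-bearing carbon at carbon path. In the fourth, C4-C2 stands at 42% of its change in bond order at the transition state of the exo methyl-bearing carbon at oxygen path, and O1-C9 stands at 34% of its change in bond order. The same structure has a synchronicity of 0.90 at the transition state of the exo methyl-bearing carbon at oxygen path.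

Now the reaction energies, which belong to the finished rings. In rising order of the reaction energy in electronic energy between the separate, relaxed molecules of the two sides at ωB97M-V/def2-TZVP//B3LYP-D3(BJ)/def2-SVP in the gas phase: the endo methyl-bearing carbon at carbon path, -35.0 kcal/mol, and the exo methyl-bearing carbon at carbon path, -35.0 kcal/mol, and the endo methyl-bearing carbon at oxygen path, -34.6 kcal/mol, and the exo methyl-bearing carbon at oxygen path, -34.6 kcal/mol, about the same.

The same structures can also be read at the level of the geometries. One path there has a barrier of 10.8 kcal/mol in electronic energy above the separated molecules at B3LYP-D3(BJ)/def2-SVP in the gas phase on the endo methyl-bearing carbon at oxygen path. Next stands a barrier of 8.1 kcal/mol in electronic energy above the separated molecules at B3LYP-D3(BJ)/def2-SVP in the gas phase on the endo methyl-bearing carbon at carbon path. Then comes a barrier of 11.0 kcal/mol in electronic energy above the separated molecules at B3LYP-D3(BJ)/def2-SVP in the gas phase on the exo methyl-bearing carbon at carbon path. The remaining path has a barrier of 7.8 kcal/mol in electronic energy above the separated molecules at B3LYP-D3(BJ)/def2-SVP in the gas phase on the exo methyl-bearing carbon at oxygen path.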